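`[Rh+2:3]<-1<-2<-3<-4(<-[n:2]5ccccc5-c5[cH:5]cn(CC(Nc6cnn(C)c6)=O)n5)([O:1]C(=[O:6])C)<-[cH]5[cH-]4[cH]3[cH]1[cH]25`

The pyrazole you asked about carries a pyridine ring on the carbon next to C5, and it holds on to rhodium through the pyridine nitrogen N2. A ring nitrogen of that pyrazole bears a methylene group, then an amide whose nitrogen sits on another pyrazole with a methyl group. Here is the step: `[Rh+2:3]<-1<-2<-3<-4(<-[n:2]5ccccc5-c5[cH:5]cn(CC(Nc6cnn(C)c6)=O)n5)([O:1]C(=[O:6])C)<-[cH]5[cH-]4[cH]3[cH]1[cH]25>>[Rh+2:3]<-1<-2<-3<-45(<-[n:2]6c(-c7[c:5]5cn(n7)CC(Nc5cnn(C)c5)=O)cccc6)(<-[O:1]=C([OH:6])C)<-[cH]5[cH]1[cH]4[cH]2[cH-]35`. Both energies and geometries come from OrbMol v2, which is a neural network potential. At the start Rh3 carries cyclopentadienyl and acetate. The acetate sits on the metal through O1, and O6 is its carbonyl oxygen. On the pyrazole, C5 is the ring carbon that holds H5. The change drawn is a metalation of an aromatic carbon by rhodium, with the proton passed to a bound carboxylate. In the drawing Rh3-C5 and H5-O6 form while C5-H5 breaks. At the end the metal, N2, C5 and the carbons linking the pyridine to the pyrazole share a ring, and the acetate has become acetic acid, still on Rh3 through O1.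

The drawing gives connections only, and the shape has to answer the rest. How far is the carbon from the metal before anything happens? At the start C5 is within reach of Rh3, a contact that is not drawn. How does that contact develop along the path? Rh3-C5 is 2.42 Å in the first minimum, 2.15 Å in the transition state and 2.02 Å in the second minimum. Where is the hydrogen at the transition state, on carbon or on oxygen? C5-H5 goes from 1.08 Å in the first minimum to 1.31 Å in the transition structure. At the transition state H5-O6 is 1.31 Å, in the second minimum 0.99 Å. Does it travel in a straight line between them? At the saddle point the angle C5-H5-O6 comes to 175°. Do the other bonds to the metal give way meanwhile? Rh3-N2 is 2.11 Å at all three points. Rh3-O1 is 2.07 Å in the transition state, against 2.03 Å in the first minimum and 2.14 Å in the second minimum. How are the atoms around the metal arranged as the new ring forms? At the transition state the angle N2-Rh3-C5 is 78°, in the second minimum 79°. The angle O1-Rh3-C5 measures 97° in the transition structure.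

What does all this cost, and where does the step end up? Two conditions of the calculation come first. The complex holds a single positive charge in all, and no counterion was included. OrbMol v2 imitates ωB97M-V/def2-TZVPD, and a small network trained at that level on like steps corrected the electronic energies. Zero-point energy is not part of the electronic energies, and a hydrogen moves in this step. The zero is the first minimum, in gas-phase electronic energy. On that scale the step takes a climb of 7.5 kcal/mol to the saddle point. The path was traced from a single initial conformer. The barrier counts from the form with one free carboxylate arm, not from the chelate. The second minimum sits 5.1 kcal/mol below the first, which leaves an activation barrier of 12.6 kcal/mol for the way back.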